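Question: for the union of `C[C:9](N)=[O:4]` and `C[C:8](O)=[C:3](C)C` to give `C[C:9]1(N)[O:4][C:3](C)(C)[C:8]1(C)O`, how high is the barrier, how long are the two new bonds at the saddle point, and where does the saddle point stand between the two sides?

The forecaster thought at once of two double bonds that would be joined into one four-membered ring. As drawn, C8-C9 forms and C3-O4 forms. C8-C3 drops to a single bond, and C9-O4 drops to a single bond. C8 bears the hydroxyl group and a methyl group, C3 bears two methyl groups, and C9 bears the amino group and a methyl group. The product is a single molecule with one oxygen atom and three carbon atoms in its ring.

The forecaster reasoned that the polarity of the two partners was mismatched for this pairing of atoms. It thought that the nucleophilic carbon of the alkene partner would be C3 and that the electrophilic centre of the other partner would be C9. A polar union would therefore have paired C3 with C9 and O4 with C8, the opposite of the pairing asked for. The forecaster concluded that neither new bond would be helped by charge transfer, so that the barrier should be high. It argued further that the amino group would deactivate the carbon-oxygen double bond as a partner. It also argued that four substituents on the carbon-carbon double bond would make the approach harder.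

On the product side, the forecaster judged that both partners would give up the stabilisation of their conjugated groups and receive a small ring in exchange. The product was expected to lie above the reactants in energy, and the transition state was expected to be late, with both forming bonds fairly short. Of the two, the forecaster expected C3-O4 to be the shorter and C8-C9 the somewhat longer. It thought that the methyl-bearing carbons would keep the two carbon atoms apart.

The saddle point and the energies are the RGD1 data set's: electronic energies at B3LYP-D3/TZVP in the gas phase, each side as the set optimised it, each molecule on its own. The set assigned the saddle point to this reaction with a trained classifier and reports no path followed from it at a DFT level. Bond orders (Wiberg, IAO basis) and IAO charges are ours, at B3LYP-D3(BJ)/def2-SVP on the set's geometries.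

Geometry comes before energy. At the four-membered ring of reacting atoms the optimised structure has C8-C9 measuring 1.95 Å at the transition state. For this carbon-carbon distance, the forecast of 2.10 Å for C8-C9 is 0.15 Å longer than the calculated value and counts as a hit. The carbon-oxygen contact appears as C3-O4 measuring 2.13 Å. The forecast of 1.95 Å for C3-O4 is 0.18 Å shorter than the calculated value. The guess that C3-O4 would be the shorter of the two forming bonds does not hold.

The bond orders say how much of each bond is there. The bond order of C8-C9 at the transition state, 0.47, is larger than that of C3-O4, 0.22. The other two sides of the ring appear as C8-C3 with a bond order of 1.16 at the transition state and C9-O4 with a bond order of 1.19. On how much of its change each forming bond has made: C8-C9 has made 52% of its change in bond order, and C3-O4 has made 24% of its change in bond order. C8-C9 is further along than C3-O4 at the transition state. The measure of evenness is a synchronicity of 0.63 at the transition state. On average the two forming bonds stand at 38% of their change in bond order at the transition state. As to the place of the saddle point between the two sides: the blind forecast that the transition state would be late does not hold: the saddle point is early.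

Now the energies. For the step as a whole the calculation finds a 9.4 kcal/mol reaction energy. Opening the ring again meets a reverse barrier above the product that comes to 47.6 kcal/mol. In the forward direction the two molecules face a barrier above the separate reactants that comes to 57.0 kcal/mol. On the height of that climb, the blind forecast of 49.0 kcal/mol for the barrier lies 8.0 kcal/mol under the calculated value.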